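`C=C[C:9]#[N+:7][O-:4].CC(=O)O[CH:3]=[C:1](C)C`

Two bonds have to be made: C9-C3 forms and O4-C1 forms. The partners are `C=C[C:9]#[N+:7][O-:4]`, in which C9, N7 and O4 stand in a row, and `CC(=O)O[CH:3]=[C:1](C)C`, in which C3 carries the acetoxy group and C1 carries two methyl groups. The result is `C=C[C:9]1=[N:7][O:4][C:1](C)(C)[C@H:3]1OC(C)=O`.

What else must change is read off the drawings. C9-N7 drops to a double bond. C3-C1 drops to a single bond. As drawn, the product holds a ring of five atoms made of C9, N7, O4, C1 and C3, with the vinyl group still on C9.

That leaves several things open. How high is the climb? Where on the way does the top lie? How do the two new bonds stand at points along the way, one on the reactant side and one on the product side?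

Two conventions come ahead of any number. On the bonds, bond orders are Wiberg bond orders in the IAO basis and charges are IAO charges. On the energies, energies are given in electronic energy at B3LYP-D3(BJ)/def2-SVP in the gas phase, unless something else is named, and a barrier is counted from the complex of the two partners.

How many stages does the way from the complex to the ring have? In the calculation, the path runs in one stage.

Now to a point on the reactant side, where the thing to look at is the two gaps that have to close, the one between C9 and C3 and the one between O4 and C1. There, 26% into the stretch of the path in which the bonds change, the electronic energy at B3LYP-D3(BJ)/def2-SVP in the gas phase stands at 18.8 kcal/mol above the complex of the two partners; C9-C3 is 2.24 Å long (bond order 0.25), O4-C1 is 2.38 Å long (0.16).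

Where is the top of the path? The computed profile says that the transition state lies at 30% of the stretch of the path in which the bonds change. The reacting atoms form a ring of five atoms there. As for its character, judged by how far the bond changes have come, the transition state is early.

How high is that top? The path's own level yields a 19.0 kcal/mol barrier in electronic energy above the complex of the two partners at B3LYP-D3(BJ)/def2-SVP in the gas phase. On the same geometries, the second level yields a 21.8 kcal/mol barrier in electronic energy above the complex of the two partners at ωB97M-V/def2-TZVP//B3LYP-D3(BJ)/def2-SVP in the gas phase.

At which place on the way does each new bond reach the midpoint of its change? For the carbon-carbon bond, C9-C3 reaches half of its change at 41% of the stretch of the path in which the bonds change. For the oxygen-carbon bond, O4-C1 reaches half of its change at 54% of that stretch.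

What remains is the product side. The same two distances and bond orders are the things to watch, along with where the energy stands relative to the complex. At this point, 77% into the stretch of the path in which the bonds change, the electronic energy at B3LYP-D3(BJ)/def2-SVP in the gas phase stands at 9.0 kcal/mol below the complex of the two partners; C9-C3 is 1.66 Å long (bond order 0.89), O4-C1 is 1.90 Å long (0.64).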